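The structure is `Cc1cc2c(cc1Cc1ccc(-n3ccnc3)cc1)C(=O)[N:5]([C@@H:9]1[C@@H:3]([OH:8])[CH2:7][O:4][CH2:2][CH2:6]1)C2`. At one end of the drawing lies an imidazole ring, joined through one of its nitrogen atoms to a benzene ring. The para position of that benzene ring carries a methylene bridge to a second benzene ring, which also bears a methyl group and is fused to a five-membered lactam. The lactam nitrogen N5 is bonded to C9, and C9 belongs to the six-membered ring C6-C2-O4-C7-C3-C9. What happens here is a tetrahydropyran ring leaving its chair. O4 is the ring oxygen, while C6, C2 and C7 are methylene carbons. Only two ring atoms hold substituents, and they are neighbours: C9 holds the lactam through C9-N5, and C3 holds a hydroxyl group through C3-O8. The neural network potential OrbMol v2 yielded both geometries and energies. The drawing leaves several questions open. How do O8 and N5 stand on the ring at the start? Into which form does the chair pass? Does the hydroxyl group stay still while the ring moves? What energy does the passage cost? In the chair, O8 on C3 is equatorial and N5 on C9 is equatorial. A chair stands at the start and a twist-boat at the end. The total pucker of the ring goes from 0.58 Å in the chair to 0.60 Å in the transition structure and to 0.77 Å in the twist-boat. The group joined through C3-O8 turns as well. The potential was built to copy ωB97M-V/def2-TZVPD. The energies belong to the chair, the transition state and the twist-boat. The scale is gas-phase electronic energy, from the starting minimum, save where noted. The passage out of the chair has a barrier of 11.3 kcal/mol in electronic energy. The path started from a single starting conformer. The thermal treatment gives 10.8 kcal/mol as the free energy of activation at 298 K (Grimme's treatment of low modes). The step ends 5.6 kcal/mol above its start in electronic energy. In free energy at 298 K the end lies at 5.3 kcal/mol against the start. The twist-boat faces 5.7 kcal/mol in electronic energy for the reverse step. This is the first leg of a ring inversion; the way on to the other chair was not computed.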